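Look at the drawing with me: `N(C(=O)CBr)c1ccc(Cn2cnc3c2[c:1](ncn3)[O-:5])cc1.[CH3:4][Br:2]>>c1nc2c([c:1](n1)[O:5][CH3:4])n(cn2)Cc1ccc(NC(=O)CBr)cc1.[Br-:2]`. What sits on the reacting atoms? In the substrate, O5 carries the formal negative charge and is bonded to C1, a carbon of the fused ring system. C1 has a ring nitrogen on one side and a ring-fusion carbon on the other. In the bromomethane, C4 is a methyl carbon with three hydrogens and Br2. You will also spot a second bromine in the substrate, on the carbon next to the amide carbonyl; in this step it stays as drawn. The drawing shows an SN2 attack on an alkyl halide by an aryloxide. Which bonds change? O5-C4 forms and C4-Br2 breaks, and Br2 appears as bromide on the product side. That leaves three open questions. How far apart are these atoms at the saddle point? How much of each bond is there? What is the barrier?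

Take the distances. The reactant side has C4-Br2 measuring 1.96 Å at the reactant end of the path. The saddle point has lengths of 2.04 Å for O5-C4 and 2.37 Å for C4-Br2 in the transition state. On the product side you find O5-C4 of length 1.44 Å at the end of the path. Now the bonds themselves. Here Wiberg bond orders and charges are from GFN2-xTB. The saddle point shows a bond order of 0.32 for O5-C4 at the saddle point and a bond order of 0.57 for C4-Br2. And the bond between the ring carbon and the oxygen, drawn single on both sides? There you have a bond order of 1.35 for C1-O5. Which partner gives electrons? Here the substrate has given up charge at the transition state, and the bromomethane has taken up charge at the transition state.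

Now the energy. A neural network potential named OrbMol v2 yielded energies and coordinates. For what comes next, energies are gas-phase electronic energy, measured from the two partners' complex, except where stated. The calculation gives this step an 11.7 kcal/mol barrier. The barrier belongs to a single starting conformer. The potential was built to copy ωB97M-V/def2-TZVPD.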